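The structure is `O[CH2:2][C@@H:6]1[N:5]([CH2:3][CH2:1][CH2:7][CH2:4]1)c1cnnc(NCc2nc3c(ccc(OC)c3)s2)n1`. From the methoxy end, a benzene ring fuses to a thiazole ring, whose carbon between sulfur and nitrogen carries a methylene and an amine nitrogen leading to a triazine ring. Another carbon of that triazine holds N5, the nitrogen of a saturated ring, and C6 beside N5 carries the hydroxymethyl arm through C2. The moving part is this ring, C3-C1-C7-C4-C6-N5, closed by the bond from N5 back to C3. No bond forms or breaks: this is a piperidine ring moving out of its chair. C2 on C6 is axial in the starting chair; the path starts from this chair, which need not be the lower one. The two minima are a chair and a twist-boat. Structures and energies come from OrbMol v2 (a neural network potential).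

The forecaster began with N5, which was conjugated to the electron-poor triazine and nearly flat, and judged that an equatorial C2 would clash with the heteroaryl plane while the axial position avoided that strain, with the arm leaning toward a triazine nitrogen for a weak hydrogen bond that deepened the starting minimum. A plain carbon ring served as the yardstick, and both its barrier and its twist-boat energy were marked down a little, because the flattened N5 already supplied part of the distortion and the torsions around it were softer than those around a carbon. Leaving the chair also released the cross-ring contact of the axial C2 with the axial hydrogens on C3 and C7, which helped slightly. Against this, the forecaster charged the eclipsing along C1-C7 and C7-C4 in the transition region, and the arm still had to keep away from the heteroaryl plane. A weakened hydrogen bond in the twist-boat would cost some of the gain, though the flexible arm was thought likely to hold most of the contact. The fused rings, the amine linker and the methoxy group were treated as remote spectators. The forecast settled on a barrier a little below the carbocyclic value and a twist-boat moderately above the start.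

Values are gas-phase electronic energy, counted from the starting form, if nothing else is said. The step costs a 7.6 kcal/mol barrier in electronic energy. The path started from a single starting conformer. The guess for the barrier in electronic energy, 9.5 kcal/mol, came out 1.9 kcal/mol too high. The profile also lists 7.8 kcal/mol as the free energy of activation at 298 K (low modes treated after Grimme) and 6.6 kcal/mol in electronic energy for the reverse step. Counted from the start, the final form is 1.0 kcal/mol higher in electronic energy. The guess for end minus start in electronic energy, 4.5 kcal/mol, proved 3.5 kcal/mol too high. In free energy at 298 K, the end minus the start is 1.0 kcal/mol. The potential aims to copy ωB97M-V with def2-TZVPD. The total of the bond angles around N5 is about 355° in the chair, 355° in the transition state and about 355° in the twist-boat. The total pucker of the ring moves from 0.55 Å through 0.56 Å at the transition state to 0.77 Å. The opposite chair lies beyond this step and was not computed.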